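In `C[C:8]#[N+:5][N-:3]c1ccc(F)cc1`, C8 carries a methyl group and N3 a para-fluorophenyl group, and N5 stands between these two atoms. As drawn, C8 and N5 share a triple bond, N5 bears a formal positive charge and N3 a formal negative charge. In `CN(C)[C:7]#[N:6]`, C7 carries a dimethylamino group and N6 is the terminal atom of the cyano group, joined to C7 by a triple bond. Both methyl groups of the dimethylamino group sit on the nitrogen attached to C7. Written as one equation, the step is `C[C:8]#[N+:5][N-:3]c1ccc(F)cc1.CN(C)[C:7]#[N:6]>>CN(C)[c:7]1[n:3](-c2ccc(F)cc2)[n:5][c:8](C)[n:6]1`. As drawn, from left to right, this step is a 1,3-dipolar cycloaddition of a nitrile imine to a cyano group.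

Two bonds form in it, C8-N6 and N3-C7. C8 and N3 are the two ends of the chain through N5, and C7 and N6 are the two atoms of the cyano group. The labels show which atoms meet: C8 meets N6, and N3 meets C7. The product `C[c:8]1[n:6][c:7](N(C)C)[n:3](-c2ccc(F)cc2)[n:5]1` holds a five-membered ring. Its ring atoms are C7, N3, N5, C8 and N6. The methyl group stays on C8, the dimethylamino group on C7 and the para-fluorophenyl group on N3.

From here on, energies are given in electronic energy at B3LYP-D3(BJ)/def2-SVP in the gas phase and a barrier is counted from the complex of the two partners, unless something else is named. Likewise, bond orders are Wiberg bond orders in the IAO basis.

Where does the transition state lie? The transition state comes at 17% of the stretch of the path in which the bonds change. How high is the barrier? The calculation finds a barrier that comes to 11.6 kcal/mol in electronic energy above the complex of the two partners at B3LYP-D3(BJ)/def2-SVP in the gas phase. Beside it stands a barrier that comes to 12.3 kcal/mol in electronic energy above the complex of the two partners at ωB97M-V/def2-TZVP//B3LYP-D3(BJ)/def2-SVP in the gas phase. How far have the two forming bonds come at this saddle point? At the transition state the two forming bonds stand, on average, at 18% of their change in bond order; under 40% counts as early and over 60% as late, so it is early; the per cent of the stretch measures something else, the place on the way.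

The atoms to look at next are C8 and N6 on one side and N3 and C7 on the other. Along the computed path, the point at 24% of the stretch of the path in which the bonds change has an electronic energy at B3LYP-D3(BJ)/def2-SVP in the gas phase of 10.4 kcal/mol above the complex of the two partners, with 1.83 Å for C8-N6 (bond order 0.51), 2.60 Å for N3-C7 (0.13). Do C8-N6 and N3-C7 change together or one after the other? Along the path N3-C7 lags behind C8-N6. C8-N6 has made half of its change by 28% of the stretch of the path in which the bonds change, and N3-C7 has made half of its change by 73% of that stretch.

The pair to look at next is N3 and C7. Then, the point at 98% of the stretch of the path in which the bonds change has an electronic energy at B3LYP-D3(BJ)/def2-SVP in the gas phase of 42.0 kcal/mol below the complex of the two partners, with 1.37 Å for C8-N6 (bond order 1.25), 1.53 Å for N3-C7 (1.06). From the point at 98% of that stretch the energy has 27.8 kcal/mol yet to fall to the minimum at the product end of the path. Overall, the step has a reaction energy of -69.8 kcal/mol in electronic energy between the minima at the two ends of the path at B3LYP-D3(BJ)/def2-SVP in the gas phase.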